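How far apart do the two computed barriers of the step `FC(F)C[C:1]#[CH:9].C[S:6][OH:2]>>C[S@@:6](/[CH:9]=[CH:1]/CC(F)F)=[O:2]` lie, and where does this step stand within its class?

In `[CH:9]#[C:1]CC(F)F`, the terminal alkyne carbon C9 bears one hydrogen, and the internal alkyne carbon C1 bears a methylene group leading to a difluoromethyl end. In `C[S:6][OH:2]`, S6 bears a methyl group and O2, and O2 bears H2.

The step drawn here, read from left to right, is a syn addition of a sulfenic acid to an alkyne over five centres, giving the vinyl sulfoxide.

Three drawn bonds change: O2-H2 breaks, C1-H2 forms and C9-S6 forms. The C1-C9 triple bond of the alkyne becomes a double bond. The sulfur-oxygen link is drawn single in the acid and double in the product. In `C[S@:6](=[O:2])/[CH:9]=[CH:1]/CC(F)F`, C9 now bears S6 and its own hydrogen, while C1 bears the former H2 and the methylene group.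

Geometries from B3LYP-D3(BJ)/def2-SVP; on them electronic energies in the gas phase, barriers from the separated molecules.

Between B3LYP/def2-SVP and B3LYP-D3(BJ)/def2-SVP this step's barrier moves by -5.4 kcal/mol: from 14.4 kcal/mol to 9.0 kcal/mol.

Of its class 338 steps are computed alike: for them that move has a median of -6.4 kcal/mol, and eight of ten lie between -9.1 kcal/mol and -5.1 kcal/mol: this step lies inside that span.

For a next step computed alike expect the barrier at B3LYP-D3(BJ)/def2-SVP within 2.7 kcal/mol of its barrier at B3LYP/def2-SVP plus the class's median: for eight of ten or more of the counted steps the allowance was enough.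

With no median added, this step's two barriers, 14.4 kcal/mol and 9.0 kcal/mol, are 5.4 kcal/mol apart; the median puts the sum at 8.0 kcal/mol, a distance of 1.0 kcal/mol: within the allowance.

This step belongs to the 338 steps counted.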